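`COC(=O)[C:2]1=[C:1](c2ccc(Cl)cc2)[CH2:4][C:3](=O)[O:6][CH2:9]1`

The bonds that have to be broken, C4-C3 and C9-O6, and those that have to change order, C4-C1, C2-C9, O6-C3 and C1-C2, are read from the labelled reaction `COC(=O)[C:2]1=[C:1](c2ccc(Cl)cc2)[CH2:4][C:3](=O)[O:6][CH2:9]1>>COC(=O)[C:2]([C:1](c1ccc(Cl)cc1)=[CH2:4])=[CH2:9].O=[C:3]=[O:6]`. As drawn, from left to right, this step is a retro-hetero-Diels-Alder loss of carbon dioxide from a 3,6-dihydro-2-pyranone to a diene. The reactant `COC(=O)[C:2]1=[C:1](c2ccc(Cl)cc2)[CH2:4][C:3](=O)[O:6][CH2:9]1` is a six-membered ring, and a walk round it from C1 passes through C2, C9, O6, C3 and C4 and returns to C1. Five of these ring atoms are carbon and one, O6, is oxygen. The ring holds one carbon-carbon double bond, between C1 and C2. C3 carries a carbonyl oxygen outside the ring and is bonded to O6, so the ring is a cyclic ester. C4 is a methylene group between C1 and C3, and C9 is a methylene group between C2 and O6. The substituents stand on the two alkene carbons: C1 bears a para-chlorophenyl group, and C2 bears a methyl ester group, attached through its carbonyl carbon. Each of the two bonds that break therefore has a methylene carbon at one end: C4-C3 joins a methylene group to the carbonyl carbon of the ring, and C9-O6 joins a methylene group to the ring oxygen. With both of them broken, the ring falls into two molecules. C3 departs with its two oxygens as carbon dioxide `O=[C:3]=[O:6]`, and O6-C3 rises to a double bond. The four carbons C9, C2, C1 and C4 stay linked as an open chain, the diene `[CH2:9]=[C:2]([C:1](=[CH2:4])c1ccc(Cl)cc1)C(=O)OC`. In this chain C4-C1 rises to a double bond, C2-C9 rises to a double bond, and C1-C2 drops to a single bond, which is now the middle bond of the diene. C4 and C9 become the two methylene ends of the diene, while the para-chlorophenyl group stays on C1 and the methyl ester group stays on C2. The bonds within these two groups take no part in the change. How far have C4-C3 and C9-O6 come at the saddle point of this step?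

Counted from the minimum at the reactant end of the path, the energies are electronic, at B3LYP-D3(BJ)/def2-SVP in the gas phase; how far a bond has come is measured by the share made of its change in Wiberg bond order from end to end of the path. The step has a barrier of 38.7 kcal/mol and a reaction energy of -3.3 kcal/mol. The saddle point has C4-C3 at 1.75 Å (bond order 0.62) and C9-O6 at 2.23 Å (bond order 0.25). The 409 steps of its class, computed alike, have a median of 53% for how far the two breaking bonds have come at the saddle point, and eight of ten lie between 50% and 56%; here it is 54% on the mean: this step lies inside that span. Halved at the median of their reaction energies, -0.4 kcal/mol, these steps show a median of 53% at the saddle points of the half with the lower reaction energies and of 54% in the other half: in this class the two halves do not part clearly; this step is of the half with the lower reaction energies. Beside two other classes computed alike, from the most downhill on, each with its median reaction energy and the median of how far the bonds have come at its saddle points: a 1,3-dipolar cycloaddition of a nitrile ylide to an alkyne, 46 steps: -91.5 kcal/mol, 16%; a ring closure of an alpha-diazoimine to a 1,2,3-triazole, 54 steps: -22.4 kcal/mol, 20%; this step's class, 409 steps: -0.4 kcal/mol, 53%. Over the steps of this step's class the bond in C4-C3's place is the further along at the saddle point in 0 of every 100, the one in C9-O6's place in 100; in 0 the two are level or no call can be made; in this step C9-O6 is the further along.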